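Which groups sit on and next to the reacting atoms? In `C[C:8]1=[C:7](c2ccncc2)[CH2:6][S:1](=O)(=O)[CH2:4]1>>C[C:8]([C:7](c1ccncc1)=[CH2:6])=[CH2:4].O=[S:1]=O`, S1 carries two oxygens and is flanked by two methylene carbons, C4 and C6. C4 is bonded to C8, which bears a methyl group; C6 is bonded to C7, which bears a pyridine ring through the carbon opposite the ring nitrogen. The step drawn here, read from left to right, is a cheletropic loss of sulfur dioxide from a 3-sulfolene to a diene.

What stands on each side? The left side holds one molecule, a five-membered ring of one sulfur and four carbons. Its ring double bond joins C7 and C8. The right side holds two molecules: sulfur dioxide, made up of S1 and its two oxygens, and an open-chain diene. The four-carbon chain of that diene runs C4, C8, C7, C6, with C4 and C6 as its methylene ends and C8 and C7 as its inner carbons.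

Which bonds are gone and which are new? C6-S1 breaks and C4-S1 breaks. C6-C7 rises to a double bond, C8-C4 rises to a double bond, and C7-C8 drops to a single bond.

Are the two breaking bonds alike as drawn? They differ: C4-S1 has the methyl-bearing C8 next to it, and C6-S1 has C7, the carbon with the pyridine ring.

A reaction energy is the difference between the separate, relaxed molecules of the two sides; both levels are run on one set of geometries, from B3LYP-D3(BJ)/def2-SVP; the comparison is of electronic energies in the gas phase. At B3LYP-D3(BJ)/def2-SVP this step's reaction energy is 9.8 kcal/mol; at ωB97M-V/def2-TZVP it is 18.9 kcal/mol: the reaction energy shifts by +9.1 kcal/mol. In this class, with 493 steps counted, shifts run from +7.6 kcal/mol to +10.1 kcal/mol in eight cases of ten, with a median of +8.8 kcal/mol; this step, one of those counted, lies inside that span. For a further step in this class, add 8.8 kcal/mol to its reaction energy at B3LYP-D3(BJ)/def2-SVP to estimate the one at ωB97M-V/def2-TZVP, usually to within 1.3 kcal/mol, as far as that span reaches from the median; what the margin covers is the shift's spread among the counted steps, not the error of either level. This step by the rule: 9.8 kcal/mol plus 8.8 kcal/mol comes to 18.6 kcal/mol, where ωB97M-V/def2-TZVP gives 18.9 kcal/mol, a gap of 0.3 kcal/mol, inside the margin.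

How often such an estimate holds was counted on some computed cases of the class; for further cases it may hold less often.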